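The case is a bis-epoxide, `C1O[C@H]1[C@@H:3]1[O:8][CH2:4]1`, in which two three-membered rings are joined by a single carbon-carbon bond. Only one ring takes part. In that ring C3 is the substituted carbon: it bears H3, it is bonded to the ring oxygen O8 and to the methylene carbon C4, and it carries the second epoxide as its substituent. C4 carries two hydrogens and is bonded to O8 as well. The neighbouring epoxide appears unchanged on both sides of the equation.

The product, `C1O[C@H]1[C-:3]=[O+:8][CH3:4]`, is drawn with a formal negative charge on C3 and a formal positive charge on O8, with a double bond between them and a methyl group on oxygen. Reading reactant against product gives the list of changes. C4-C3 breaks, which opens the ring. C3-H3 breaks, and C4-H3 forms, which turns the methylene group into the methyl group. O8-C3, drawn single in the reactant, rises to a double bond. The three atoms C3, C4 and H3 make up the ring of reacting atoms at the transition state.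

Several things remain open after this reading. Where do H3 and the two carbons stand at successive points of the path? Where along the path does the transition state lie? How high is the barrier for a hydrogen shift across a carbon-carbon bond that is itself being cut?

Two conventions are needed before the path is followed. For the energies, the level is B3LYP-D3(BJ)/def2-SVP in the gas phase and the energies are given in electronic energy, unless something else is named; a barrier is counted from the minimum at the reactant end of the path. For the bonding descriptors, by bond order is meant the Wiberg bond order in the IAO basis, by charge the IAO charge.

The place to look near the reactant end is the position of H3 relative to its two carbon partners, along with the ring bond between them: at 22% of the stretch of the path in which the bonds change the electronic energy at B3LYP-D3(BJ)/def2-SVP in the gas phase is 59.2 kcal/mol above the minimum at the reactant end of the path, with C4-H3 at 1.64 Å (bond order 0.10), C3-H3 at 1.14 Å (0.81), C4-C3 at 1.77 Å (0.79).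

On the location of the saddle point, the transition state comes at 53% of the stretch of the path in which the bonds change. A second criterion is available, and judged by how far the bond changes have come, the transition state is late. As for the overall form of the profile, the path has a single stage.

The progress of the individual bonds can be stated one at a time. For the bond being made, C4-H3 reaches half of its change at 47% of the stretch of the path in which the bonds change. For the bond to hydrogen that is given up, C3-H3 reaches half of its change at 44% of that stretch, and for the ring bond, C4-C3 reaches half of its change at 46% of that stretch.

Beyond the saddle point the same three distances are again what to inspect, now with attention to how H3 is held by C4 and what remains between the two carbons: at 74% of the stretch of the path in which the bonds change the electronic energy at B3LYP-D3(BJ)/def2-SVP in the gas phase is 73.4 kcal/mol above the minimum at the reactant end of the path, with C4-H3 at 1.14 Å (bond order 0.80), C3-H3 at 1.74 Å (0.12), C4-C3 at 1.94 Å (0.25).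

There remains the height of the barrier itself. For the path just followed the calculation gives a barrier of 76.2 kcal/mol in electronic energy above the minimum at the reactant end of the path at B3LYP-D3(BJ)/def2-SVP in the gas phase. A single-point evaluation on the same geometries gives a barrier of 74.3 kcal/mol in electronic energy above the minimum at the reactant end of the path at ωB97M-V/def2-TZVP//B3LYP-D3(BJ)/def2-SVP in the gas phase.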